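I start with the drawing, `C=[C:4]([O:9][C:3](=C)C)[N:7](C)O`. C4 carries a terminal methylene group, the oxygen O9 and the nitrogen N7. N7 itself bears a methyl group and a hydroxyl group. O9 bridges C4 and C3. C3 carries a methyl group and a terminal methylene group of its own.

Now the products, `C=[C:3](C)[N:7](C)O` and `C=[C:4]=[O:9]`. The nitrogen has moved. N7-C3 forms. C3-O9 breaks. N7-C4 breaks. C4-O9 rises to a double bond, and that fragment leaves as the ketene. The reacting atoms N7, C4, O9 and C3 form a ring of four atoms at the transition state.

What would one expect from the structures alone? The forecaster reasoned that C3 would be a poor partner for the incoming nitrogen. It thought the nitrogen, with its hydroxyl and methyl groups, would bring little push of its own. The forecaster argued that a four-centre arrangement should have poor overlap, so the climb was expected to be costly, and it reasoned that the collapse to the ketene would give some help. On the sequence, the forecaster pictured the nitrogen leaning toward C3 while the carbon-oxygen bond at C3 stays mostly intact. It reasoned that the oxygen would let go and the nitrogen would leave C4 only once the new bond had developed. The forecaster concluded that the transition state should be late, with the new bond largely made. It expected the path to run in two stages over a single saddle.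

Now I walk the path. Two conventions before anything else. For the energies, unless something else is named, an energy here is an electronic energy at B3LYP-D3(BJ)/def2-SVP in the gas phase, and a barrier is counted from the minimum at the reactant end of the path. For the bonds, the bond orders are of Wiberg's kind, in the IAO basis.

I stop on the climb and look at the three bonds around N7 and C3. 26% into the stretch of the path in which the bonds change, the electronic energy at B3LYP-D3(BJ)/def2-SVP in the gas phase stands at 33.5 kcal/mol above the minimum at the reactant end of the path; N7-C3 is 1.91 Å long (bond order 0.34), C3-O9 is 1.50 Å long (0.85), N7-C4 is 1.44 Å long (0.94).

Where is the top? The transition state lies at 44% of the stretch of the path in which the bonds change. On that position, the blind forecast that the transition state would be late does not hold: judged by how far the bond changes have come, the transition state is central.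

How high is it? The path's own summit amounts to a 46.3 kcal/mol barrier in electronic energy above the minimum at the reactant end of the path at B3LYP-D3(BJ)/def2-SVP in the gas phase. A single-point energy on the same geometry yields a 45.3 kcal/mol barrier in electronic energy above the minimum at the reactant end of the path at ωB97M-V/def2-TZVP//B3LYP-D3(BJ)/def2-SVP in the gas phase. The blind forecast of 39.0 kcal/mol for the barrier in electronic energy above the minimum at the reactant end of the path at B3LYP-D3(BJ)/def2-SVP in the gas phase came out 7.3 kcal/mol too low.

Next question: do the bonds change as one or in sequence? I take the two bonds at nitrogen. In the calculation, along the path N7-C4 lags behind N7-C3. I add the oxygen side, where along the path C3-O9 changes before N7-C4. That leaves the pair at C3. As to that pair, the blind forecast that N7-C3 would change before C3-O9 along the path has the numbers leaning its way: the bond orders at the stop on the climb put N7-C3 ahead, though it does not lead by enough on every measure for a firm call.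

And the overall form of the path? The forecast that the path would run in two stages does not hold: the path runs in one stage.

I finish at the product end. What to look at there is the ketene fragment and its remaining contact with N7. 99% into the stretch of the path in which the bonds change, the electronic energy at B3LYP-D3(BJ)/def2-SVP in the gas phase stands at 12.7 kcal/mol above the minimum at the reactant end of the path; N7-C3 is 1.42 Å long (bond order 1.06), C3-O9 is 2.69 Å long (0.00), N7-C4 is 2.23 Å long (0.15).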